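`O=[C:2]1[CH:1]=[C:4](C(F)(F)F)[C@@H:8]1c1cccnc1`

A carbonyl oxygen sits on C2, a trifluoromethyl group sits on C4, and C8 carries a pyridyl ring along with one hydrogen, while C1 carries a hydrogen alone. The pyridyl ring is joined to C8 through a carbon two bonds away from the ring nitrogen. Around the ring that holds these atoms the sequence runs C2, C1, C4, C8 and back to C2, which makes a four-membered ring of carbons with its one double bond between C1 and C4. The carbonyl carbon C2 is thus bonded directly to C8, the carbon that holds the pyridyl ring, and C8 is a stereocentre as drawn. The reaction to follow is `O=[C:2]1[CH:1]=[C:4](C(F)(F)F)[C@@H:8]1c1cccnc1>>O=[C:2]=[CH:1]/[C:4](C(F)(F)F)=[CH:8]\c1cccnc1`. The step drawn here, read from left to right, is an electrocyclic ring opening of a cyclobutenone to a vinylketene.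

Comparing the two sides of the drawing, C2-C8 breaks, C1-C4 drops to a single bond, C4-C8 rises to a double bond, and C2-C1 rises to a double bond. The open chain keeps the oxygen on C2, which forms a cumulated ketene unit with C1, while the trifluoromethyl group stays on C4 and the pyridyl ring stays on C8.

From the structures one would expect the pyridyl ring to ease the opening. The forecaster reasoned that this ring should conjugate with the forming C4-C8 double bond. It thought that an aryl group on the breaking carbon should stabilise the delocalized character that C8 would develop at the transition state. The forecaster argued that the trifluoromethyl group should make C4 electron poor and should also help. The forecaster assumed that an unsubstituted cyclobutenone should serve as the reference for the barrier, and it concluded that the two substituents should trim that reference value. The forecaster reasoned that the opening should be exothermic or close to thermoneutral. It judged that C2-C8 would have to lengthen before the pi system could reorganize, and it concluded that the transition state should be central. The forecaster expected bond breaking and rotation to run at once in a single smooth stage.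

The quantities to follow along the path are the energy and the state of C2-C8, the one bond that breaks. The level is B3LYP-D3(BJ)/def2-SVP in the gas phase and the energies are given in electronic energy, unless something else is named; a barrier is counted from the minimum at the reactant end of the path. Bond orders are Wiberg bond orders in the IAO basis and charges are IAO charges. On the climb, the atoms to look at are C2 and C8: 25% into the stretch of the path in which the bonds change, the electronic energy at B3LYP-D3(BJ)/def2-SVP in the gas phase stands at 17.6 kcal/mol above the minimum at the reactant end of the path; C2-C8 is 1.88 Å long (bond order 0.67).

Where along this stretch does the saddle point lie? The transition state comes at 52% of the stretch of the path in which the bonds change. And how far along is the breaking bond? C2-C8 reaches half of its change at 46% of that stretch. The blind forecast that the transition state would be central holds: judged by how far the bond changes have come, the transition state is central.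

How high is the saddle point? The climb to it comes out as a 24.8 kcal/mol barrier in electronic energy above the minimum at the reactant end of the path at B3LYP-D3(BJ)/def2-SVP in the gas phase, and beside it stands a 28.6 kcal/mol barrier in electronic energy above the minimum at the reactant end of the path at ωB97M-V/def2-TZVP//B3LYP-D3(BJ)/def2-SVP in the gas phase. For that climb, the blind forecast of 27.0 kcal/mol for the barrier in electronic energy above the minimum at the reactant end of the path at B3LYP-D3(BJ)/def2-SVP in the gas phase was 2.2 kcal/mol too high. As for the course of the path, the blind forecast that the path would run in one stage holds: the path runs in one stage.

On the far side of the saddle point, the same two atoms are the ones to look at. 99% into the stretch of the path in which the bonds change, the electronic energy at B3LYP-D3(BJ)/def2-SVP in the gas phase stands at 11.6 kcal/mol above the minimum at the reactant end of the path; C2-C8 is 2.55 Å long (bond order 0.10). The point at 99% of that stretch is not the path's end: its energy stands 20.0 kcal/mol above the minimum at the product end of the path. The calculation gives a reaction energy in electronic energy between the minima at the two ends of the path at B3LYP-D3(BJ)/def2-SVP in the gas phase that comes to -8.4 kcal/mol.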